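I start with what is drawn. The methyl member is `C[CH2:3][OH:6].O=[C:9]=[NH:1]>>C[CH:3]=[O:6].O=[CH:9][NH2:1]`. The hydroxyamino member is `ON[CH2:3][OH:6].O=[C:9]=[NH:1]>>ON[CH:3]=[O:6].O=[CH:9][NH2:1]`. In both, C3 carries H3 and the hydroxyl oxygen O6, and O6 carries H6. The partner `[NH:1]=[C:9]=O` is unchanged. C9-H3 forms and N1-H6 forms. C3-H3 breaks and O6-H6 breaks. The reacting atoms make a ring of six. The one change is the group on C3, an atom that gives up a bond. I note that and move on.

What would I guess from the drawings alone? The forecaster reasoned that C3 would take on positive, carbonyl-like character as H3 leaves as a hydride. It reasoned that whatever steadies this character should bring the barrier down. The forecaster thought that a methyl group would help only weakly. The nitrogen lone pair next to C3 was expected to feed the emptying carbon. The forecaster judged that the oxygen on that nitrogen might damp this donation, but it expected the donation to prevail. The hydroxyamino member was expected to have the smaller climb.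

Now I need energies, and energies are given in electronic energy at ωB97M-V/def2-TZVP//B3LYP-D3(BJ)/def2-SVP in the gas phase, unless something else is named, and a barrier is counted from the complex of the two partners. On the barriers: the blind forecast that the hydroxyamino member would have the lower barrier does not hold: the barrier in electronic energy above the complex of the two partners at ωB97M-V/def2-TZVP//B3LYP-D3(BJ)/def2-SVP in the gas phase for the methyl member, 42.3 kcal/mol, and that for the hydroxyamino member, 42.9 kcal/mol, are about the same. From one member to the other, the barrier in electronic energy above the complex of the two partners at ωB97M-V/def2-TZVP//B3LYP-D3(BJ)/def2-SVP in the gas phase of the hydroxyamino member and that of the methyl member lie 0.6 kcal/mol apart, which counts as about the same.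

Next I look at each transition state, and bond orders are Wiberg bond orders in the IAO basis and charges are IAO charges, at B3LYP-D3(BJ)/def2-SVP. The change sits on C3. I ask about its charge, and the calculation gives that the charge on C3 at the transition state of the hydroxyamino member, 0.18 e, is more positive than that at the transition state of the methyl member, 0.15 e. Its neighbour O6 comes next, where the calculation gives that the charge on O6 at the transition state of the hydroxyamino member, -0.54 e, is more negative than that at the transition state of the methyl member, -0.51 e. Then the proton H6. O6-H6 and N1-H6 are about equally far along at the transition state of the methyl member. N1-H6 and O6-H6 are about equally far along at the transition state of the hydroxyamino member. As for the place on the path, the transition state is central in both members. For the remaining quantities, the two members are about the same in the mean share of their change in bond order that the four forming and breaking bonds have made, the charge on H3, the charge on H6, the charge on N1, the charge on C9 and the synchronicity, all at the transition state.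

Where does each step end? The calculation gives that the reaction energy in electronic energy between the minima at the two ends of the path at ωB97M-V/def2-TZVP//B3LYP-D3(BJ)/def2-SVP in the gas phase for the hydroxyamino member, -14.6 kcal/mol, is lower than that for the methyl member, -3.8 kcal/mol.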